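Which bonds have to be made and changed in `CC[CH:8]=[N+:1]=[N-:7].N#C[C:3]#[C:9]C#N>>CC[C@@H:8]1[N:1]=[N:7][C:9](C#N)=[C:3]1C#N`, what sits at the reacting atoms, and how high is the barrier of this step?

The step drawn here, read from left to right, is a 1,3-dipolar cycloaddition of a diazo compound to an alkyne.

Two bonds have to be made, C8-C3 and N7-C9. No bond breaks outright as drawn, and two others change their drawn order: C8-N1 drops to a single bond from the double bond of the diazo compound, and C3-C9 drops to a double bond from the triple bond of the alkyne. N1-N7 is drawn as a double bond on both sides of the arrow.

The diazo compound `CC[CH:8]=[N+:1]=[N-:7]` is a chain of three carbons that ends in the diazo group. C8 is the carbon end of that group and carries one hydrogen and an ethyl group; N1 is the central nitrogen, with the formal positive charge; N7 is the terminal nitrogen, with the formal negative charge. The alkyne `N#C[C:3]#[C:9]C#N` has C3 and C9 joined by the triple bond, and each of these two carbons carries one cyano group. The alkyne is symmetric as drawn, and its two carbons differ by their labels alone. C8 meets C3 and N7 meets C9, while N1 takes on no new partner. At the saddle point the reacting atoms C8, N1, N7, C9 and C3 form a ring of five atoms.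

What is new in the product `CC[C@@H:8]1[N:1]=[N:7][C:9](C#N)=[C:3]1C#N` is a five-membered ring. C8 is now a stereocentre bearing hydrogen, the ethyl group, N1 and C3, and the formal charges of N1 and N7 are gone.

Geometries from B3LYP-D3(BJ)/def2-SVP; on them electronic energies in the gas phase, barriers from the complex of the two partners. The two molecules first bind to a complex that lies 7.5 kcal/mol below them at B3LYP-D3(BJ)/def2-SVP; from the separated molecules the saddle point stands at 0.7 kcal/mol: the barriers here count from the complex, where the climb starts. The depth of the complex is no sharp number here: in a double-zeta basis close partners borrow each other's basis functions, and that lowers both the complex and the transition state by a few kcal/mol against the separated molecules. 8.2 kcal/mol at B3LYP-D3(BJ)/def2-SVP, 7.8 kcal/mol at ωB97M-V/def2-TZVP: this step's barrier moves by -0.4 kcal/mol between the two. The 248 steps of its class computed alike show +1.9 kcal/mol in the median for that change, eight of ten between +0.7 kcal/mol and +3.3 kcal/mol: this step lies under the lower end of that span. What to allow for on a next step of this class computed alike: 1.4 kcal/mol around the barrier at B3LYP-D3(BJ)/def2-SVP with the class's median added, as in eight of ten or more of these steps. This step's own sum, 10.1 kcal/mol, misses its barrier at ωB97M-V/def2-TZVP by 2.3 kcal/mol: more than the allowance; taken as it is, the barrier at B3LYP-D3(BJ)/def2-SVP misses that at ωB97M-V/def2-TZVP by 0.4 kcal/mol; this step is one of the 248 steps counted.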